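`[H]/[N:4]=[CH:2]\[CH:7]=[C:1](\C)N`

Note to self, the bonds of this step: C1-C2 forms and C7-N4 forms. The drawn double bond C1-C7 drops to a single bond, and the imine bond C2-N4 drops to a single bond as well. Nothing in the molecule breaks outright.

The reactant is `[H]/[N:4]=[CH:2]\[CH:7]=[C:1](\C)N`, an open chain running N4, C2, C7, C1, with a methyl group and an amino group both sitting on C1. N4 carries a hydrogen; C2 and C7 each carry one too. Joining C1 to C2 and C7 to N4 crosses the chain over itself, so the product `C[C@@:1]1(N)[C@@H:2]2[NH:4][C@@H:7]21` is bicyclic: a three-membered ring of C1, C2 and C7 shares an edge with a three-membered ring of C2, N4 and C7. At the saddle point the reacting atoms form a ring of four atoms, N4, C2, C7 and C1.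

The saddle point and the minima on both sides were optimised at B3LYP-D3(BJ)/def2-SVP; the other levels are single points on those structures. Convention for these notes: unless something else is named, an energy here is an electronic energy at B3LYP-D3(BJ)/def2-SVP in the gas phase, and a barrier is counted from the minimum at the reactant end of the path.

Questions for later. What does going to each of the other two levels do to the barrier of this step? How high is the barrier at each level?

Shifts come ahead of the absolute values. In the calculation, going from B3LYP-D3(BJ)/def2-SVP to B3LYP/def2-SVP//B3LYP-D3(BJ)/def2-SVP, in electronic energy in the gas phase, moves the barrier, counted from the minimum at the reactant end of the path, by 0.5 kcal/mol, which counts as about the same. For the remaining level, going from B3LYP-D3(BJ)/def2-SVP to M06-2X/def2-TZVP//B3LYP-D3(BJ)/def2-SVP, in electronic energy in the gas phase, lowers the barrier, counted from the minimum at the reactant end of the path, by 4.1 kcal/mol.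

Now the barriers themselves, levels taken in the same order: with the saddle point and the minima on both sides kept as optimised at B3LYP-D3(BJ)/def2-SVP, the barrier in electronic energy above the minimum at the reactant end of the path in the gas phase comes to 91.7 kcal/mol at B3LYP-D3(BJ)/def2-SVP, 92.2 kcal/mol at B3LYP/def2-SVP and 87.7 kcal/mol at M06-2X/def2-TZVP.

Reaction energies get a paragraph of their own, same order again. At the geometry's own level the ring closure has a 51.0 kcal/mol reaction energy in electronic energy between the minima at the two ends of the path at B3LYP-D3(BJ)/def2-SVP in the gas phase. The single points then give a 50.6 kcal/mol reaction energy in electronic energy between the minima at the two ends of the path at B3LYP/def2-SVP//B3LYP-D3(BJ)/def2-SVP in the gas phase. For the remaining level the computed value is a 42.1 kcal/mol reaction energy in electronic energy between the minima at the two ends of the path at M06-2X/def2-TZVP//B3LYP-D3(BJ)/def2-SVP in the gas phase.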